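A: Begin with the ring of atoms in which the bonds change, and read it off the step as drawn: `COCS[C:2]([O:3][CH2:9][CH:8]=[CH2:5])=[S:4]>>COCS[C:2](=[O:3])[S:4][CH2:5][CH:8]=[CH2:9]`. Walk from S4 to C2, on to O3, then C9, C8 and C5, and close the walk at S4.

B: Which bonds change along that walk?

A: S4-C5 forms and O3-C9 breaks. In the drawn structures, C2-O3 rises to a double bond and S4-C2 drops to a single bond. On the other side of the ring, C9-C8 rises to a double bond and C8-C5 drops to a single bond.

B: How do we class it?

A: The step drawn here, read from left to right, is a [3,3] rearrangement of an O-allylic thiono compound to the S-allylic thiolo compound, drawn as one step.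

B: And the shape?

A: At the saddle point the reacting atoms form a ring of six, a chair: they lie roughly as in the chair form of cyclohexane.

B: Where were the structures found?

A: The saddle point and the minima on both sides were optimised at B3LYP-D3(BJ)/def2-SVP. Every other level here is a single point on those geometries.

B: Then two questions stay open. How high is the barrier at each level, and what does each give for the reaction energy?

A: Unless something else is named, barriers are counted from the reactant at its lowest located minimum and given in electronic energy, in the gas phase, at B3LYP-D3(BJ)/def2-SVP. The calculation finds a barrier of 25.0 kcal/mol at B3LYP-D3(BJ)/def2-SVP in the gas phase, in electronic energy, above the reactant at its lowest located minimum. From reactant to product, the step has a -14.9 kcal/mol reaction energy at B3LYP-D3(BJ)/def2-SVP in the gas phase, in electronic energy, between the reactant and the product, each at its lowest located minimum.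

B: Keep the name of the method and change the basis set. What comes out?

A: On those geometries the calculation yields a barrier of 23.2 kcal/mol at B3LYP-D3(BJ)/def2-TZVP//B3LYP-D3(BJ)/def2-SVP in the gas phase, in electronic energy, above the reactant at its lowest located minimum. For the whole step it yields a -17.0 kcal/mol reaction energy at B3LYP-D3(BJ)/def2-TZVP//B3LYP-D3(BJ)/def2-SVP in the gas phase, in electronic energy, between the reactant and the product, each at its lowest located minimum. Set beside the optimisation level, with B3LYP-D3(BJ)/def2-SVP as the reference, B3LYP-D3(BJ)/def2-TZVP//B3LYP-D3(BJ)/def2-SVP gives a barrier, counted from the reactant at its lowest located minimum, that is 1.8 kcal/mol lower, in electronic energy in the gas phase.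

B: Now PBE0-D3(BJ)/def2-SVP, please.

A: On the same geometries we get a barrier of 28.2 kcal/mol at PBE0-D3(BJ)/def2-SVP//B3LYP-D3(BJ)/def2-SVP in the gas phase, in electronic energy, above the reactant at its lowest located minimum. Its step has a -14.8 kcal/mol reaction energy at PBE0-D3(BJ)/def2-SVP//B3LYP-D3(BJ)/def2-SVP in the gas phase, in electronic energy, between the reactant and the product, each at its lowest located minimum. As a shift, with B3LYP-D3(BJ)/def2-SVP as the reference, PBE0-D3(BJ)/def2-SVP//B3LYP-D3(BJ)/def2-SVP gives a barrier, counted from the reactant at its lowest located minimum, that is 3.2 kcal/mol higher, in electronic energy in the gas phase.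

B: Next, the pair M06-2X/6-31G(d) and M06-2X/def2-TZVP, one basis set and then the other.

A: The pair opens with a barrier of 30.7 kcal/mol at M06-2X/6-31G(d)//B3LYP-D3(BJ)/def2-SVP in the gas phase, in electronic energy, above the reactant at its lowest located minimum. Beside it stands a -13.5 kcal/mol reaction energy at M06-2X/6-31G(d)//B3LYP-D3(BJ)/def2-SVP in the gas phase, in electronic energy, between the reactant and the product, each at its lowest located minimum. For the shift, with B3LYP-D3(BJ)/def2-SVP as the reference, M06-2X/6-31G(d)//B3LYP-D3(BJ)/def2-SVP gives a barrier, counted from the reactant at its lowest located minimum, that is 5.7 kcal/mol higher, in electronic energy in the gas phase. The second of the pair gives a barrier of 30.5 kcal/mol at M06-2X/def2-TZVP//B3LYP-D3(BJ)/def2-SVP in the gas phase, in electronic energy, above the reactant at its lowest located minimum. Its step comes to a -15.0 kcal/mol reaction energy at M06-2X/def2-TZVP//B3LYP-D3(BJ)/def2-SVP in the gas phase, in electronic energy, between the reactant and the product, each at its lowest located minimum. For this one, with B3LYP-D3(BJ)/def2-SVP as the reference, M06-2X/def2-TZVP//B3LYP-D3(BJ)/def2-SVP gives a barrier, counted from the reactant at its lowest located minimum, that is 5.5 kcal/mol higher, in electronic energy in the gas phase.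

B: One level remains, ωB97M-V/def2-TZVP. What does it give?

A: On those same geometries the step shows a barrier of 29.7 kcal/mol at ωB97M-V/def2-TZVP//B3LYP-D3(BJ)/def2-SVP in the gas phase, in electronic energy, above the reactant at its lowest located minimum. The step has a -16.2 kcal/mol reaction energy at ωB97M-V/def2-TZVP//B3LYP-D3(BJ)/def2-SVP in the gas phase, in electronic energy, between the reactant and the product, each at its lowest located minimum. Last comes its shift: with B3LYP-D3(BJ)/def2-SVP as the reference, ωB97M-V/def2-TZVP//B3LYP-D3(BJ)/def2-SVP gives a barrier, counted from the reactant at its lowest located minimum, that is 4.7 kcal/mol higher, in electronic energy in the gas phase.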